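`c1cc[n:3]cc1.CC(C)[C:4](=[O:9])[O:8][OH:1]`

N3 is a ring nitrogen with a ring carbon on either side and no hydrogen on it, in `c1cc[n:3]cc1`. In `CC(C)[C:4](=[O:9])[O:8][OH:1]`, O1 carries H1 and is joined to O8; O8 is joined to C4, which also bears O9 and an isopropyl group. The step as drawn is `c1cc[n:3]cc1.CC(C)[C:4](=[O:9])[O:8][OH:1]>>c1cc[n+:3]([O-:1])cc1.CC(C)[C:4]([OH:9])=[O:8]`.

The step drawn here, read from left to right, is an oxidation of a pyridine at nitrogen to its N-oxide by a peracid.

Which bonds change in the drawing? N3-O1 and H1-O9 form, while O1-H1 and O1-O8 break. C4-O9 drops to a single bond, and O8-C4 rises to a double bond.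

Where do the structures of the calculation come from? The saddle point and the minima on both sides were optimised at B3LYP-D3(BJ)/def2-SVP in the gas phase. Every other level named below is a single point on those geometries.

How high is the barrier for this step at the geometry's own level, and what does each of the other levels give? Energies are given in electronic energy at B3LYP-D3(BJ)/def2-SVP in the gas phase and a barrier is counted from the separated molecules, unless something else is named. The calculation gives a 12.2 kcal/mol barrier above the separated molecules, in electronic energy at B3LYP-D3(BJ)/def2-SVP in the gas phase. A single point on those structures yields a 15.0 kcal/mol barrier above the separated molecules, in electronic energy at B3LYP/def2-SVP//B3LYP-D3(BJ)/def2-SVP in the gas phase. A further single point brings a 25.1 kcal/mol barrier above the separated molecules, in electronic energy at M06-2X/6-31G(d)//B3LYP-D3(BJ)/def2-SVP in the gas phase. Next comes a 26.5 kcal/mol barrier above the separated molecules, in electronic energy at M06-2X/def2-TZVP//B3LYP-D3(BJ)/def2-SVP in the gas phase. The remaining single point has a 19.7 kcal/mol barrier above the separated molecules, in electronic energy at ωB97X-D/6-311+G(d,p)//B3LYP-D3(BJ)/def2-SVP in the gas phase.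

What separates the two ends of the step, `c1ccncc1` with the peracid on one side and `[O-][n+]1ccccc1` with the acid `CC(C)C(=O)O` on the other? The geometry's own level comes first, with a reaction energy of -25.8 kcal/mol between the separate, relaxed molecules of the two sides, in electronic energy at B3LYP-D3(BJ)/def2-SVP in the gas phase. The single points then bring a reaction energy of -25.5 kcal/mol between the separate, relaxed molecules of the two sides, in electronic energy at B3LYP/def2-SVP//B3LYP-D3(BJ)/def2-SVP in the gas phase. After it stands a reaction energy of -21.7 kcal/mol between the separate, relaxed molecules of the two sides, in electronic energy at M06-2X/6-31G(d)//B3LYP-D3(BJ)/def2-SVP in the gas phase. The next entry is a reaction energy of -23.7 kcal/mol between the separate, relaxed molecules of the two sides, in electronic energy at M06-2X/def2-TZVP//B3LYP-D3(BJ)/def2-SVP in the gas phase. The series closes with a reaction energy of -25.8 kcal/mol between the separate, relaxed molecules of the two sides, in electronic energy at ωB97X-D/6-311+G(d,p)//B3LYP-D3(BJ)/def2-SVP in the gas phase.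

How far does each barrier lie from the one at the geometry's own level? The dispersion term has a piece of the answer to itself, since one level carries it and another does not.

For that term, at B3LYP-D3(BJ)/def2-SVP, in electronic energy, the D3(BJ) dispersion term lowers the barrier, counted from the separated molecules, by 2.8 kcal/mol. Two of the remaining levels differ in basis set alone, and they are taken in turn. For the first of them, with B3LYP-D3(BJ)/def2-SVP as the reference, M06-2X/6-31G(d)//B3LYP-D3(BJ)/def2-SVP gives a barrier, counted from the separated molecules, that is 12.9 kcal/mol higher, in electronic energy in the gas phase. For its partner, with B3LYP-D3(BJ)/def2-SVP as the reference, M06-2X/def2-TZVP//B3LYP-D3(BJ)/def2-SVP gives a barrier, counted from the separated molecules, that is 14.3 kcal/mol higher, in electronic energy in the gas phase. One level remains. Here, with B3LYP-D3(BJ)/def2-SVP as the reference, ωB97X-D/6-311+G(d,p)//B3LYP-D3(BJ)/def2-SVP gives a barrier, counted from the separated molecules, that is 7.5 kcal/mol higher, in electronic energy in the gas phase.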